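What is the barrier of the ring closure `F[C+]([CH:3]=[CH2:7])[CH:8]=[CH2:9]>>FC1=[CH:8][CH2:9][CH2:7][CH+:3]1`, and how does the quoted number vary with the kind of energy and the level of theory?

Fluorine sits on the central carbon of the open cation, which bears the formal charge and has C3 and C8 as neighbours. C3 is double-bonded to the methylene end C7, and C8 is double-bonded to the methylene end C9. The product `FC1=[CH:8][CH2:9][CH2:7][CH+:3]1` is a five-membered ring. C7-C9 forms, C7-C3 drops to a single bond, and C8-C9 drops to a single bond. In the ring the fluorine-bearing carbon is double-bonded to C8, and the formal charge stands on C3.

The forecaster reasoned that this would be a thermal conrotatory ring closure. It reasoned that a lone pair of fluorine would stabilise the open cation at its charged central carbon. The forecaster expected that donation to be largely lost in the ring. Charge should already be moving off that carbon at the saddle point, and that would raise the barrier somewhat. A sigma bond gained for a pi bond should make the closure release energy, and the charge should stay spread over three carbons. The lost donation should take back part of that gain.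

For the energies, the level is ωB97M-V/def2-TZVP//B3LYP-D3(BJ)/def2-SVP in the gas phase and the energies are given in electronic energy, unless something else is named; a barrier is counted from the reactant at its lowest located minimum. The calculation finds a barrier in electronic energy above the reactant at its lowest located minimum at ωB97M-V/def2-TZVP//B3LYP-D3(BJ)/def2-SVP in the gas phase that comes to 16.0 kcal/mol. The blind forecast of 17.0 kcal/mol for the barrier in electronic energy above the reactant at its lowest located minimum at ωB97M-V/def2-TZVP//B3LYP-D3(BJ)/def2-SVP in the gas phase came out 1.0 kcal/mol too high, which counts as a hit. The ring closure comes with a reaction energy of -10.1 kcal/mol in electronic energy between the separate, relaxed molecules of the two sides at ωB97M-V/def2-TZVP//B3LYP-D3(BJ)/def2-SVP in the gas phase. As for the energy of the whole step, the blind forecast of -13.0 kcal/mol for the reaction energy in electronic energy between the separate, relaxed molecules of the two sides at ωB97M-V/def2-TZVP//B3LYP-D3(BJ)/def2-SVP in the gas phase came out 2.9 kcal/mol too low.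

Now the kind of energy, for the same saddle point. Zero-point energy brings a barrier in electronic energy with zero-point energy above the reactant at its lowest located minimum at ωB97M-V/def2-TZVP//B3LYP-D3(BJ)/def2-SVP in the gas phase that comes to 15.3 kcal/mol. Enthalpy gives a barrier in enthalpy above the reactant at its lowest located minimum at ωB97M-V/def2-TZVP//B3LYP-D3(BJ)/def2-SVP in the gas phase that comes to 14.6 kcal/mol. On the geometry's own level, going from electronic energy to enthalpy at B3LYP-D3(BJ)/def2-SVP in the gas phase lowers the barrier, counted from the reactant at its lowest located minimum, by 1.4 kcal/mol. The harmonic treatment yields a barrier in free energy (harmonic, 1 atm) above the reactant at its lowest located minimum at ωB97M-V/def2-TZVP//B3LYP-D3(BJ)/def2-SVP in the gas phase that comes to 16.2 kcal/mol. The other standard state gives a barrier in free energy (harmonic, 1 M) above the reactant at its lowest located minimum at ωB97M-V/def2-TZVP//B3LYP-D3(BJ)/def2-SVP in the gas phase that comes to 16.2 kcal/mol.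

The treatment of low modes after Grimme places each vibration's entropy between that of a harmonic oscillator and that of a free rotor, closer to the rotor the softer the vibration, while zero-point energy and enthalpy stay harmonic. This treatment yields a barrier in free energy (low modes after Grimme, 1 atm) above the reactant at its lowest located minimum at ωB97M-V/def2-TZVP//B3LYP-D3(BJ)/def2-SVP in the gas phase that comes to 16.1 kcal/mol. With the standard state changed as well, the climb stands as a barrier in free energy (low modes after Grimme, 1 M) above the reactant at its lowest located minimum at ωB97M-V/def2-TZVP//B3LYP-D3(BJ)/def2-SVP in the gas phase that comes to 16.1 kcal/mol. On the geometry's own level, going from electronic energy to free energy (low modes after Grimme, 1 M) at B3LYP-D3(BJ)/def2-SVP in the gas phase moves the barrier, counted from the reactant at its lowest located minimum, by 0.1 kcal/mol, which counts as about the same.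

Next comes the level of theory: with the saddle point and the minima on both sides kept as optimised at B3LYP-D3(BJ)/def2-SVP, the barrier in electronic energy above the reactant at its lowest located minimum in the gas phase comes to 18.7 kcal/mol at B3LYP-D3(BJ)/def2-SVP, 17.7 kcal/mol at B3LYP-D3(BJ)/def2-TZVP, 16.9 kcal/mol at M06-2X/def2-TZVP, 16.7 kcal/mol at ωB97X-D/def2-TZVP and 16.0 kcal/mol at ωB97M-V/def2-TZVP. Set against the geometry's own level, going from B3LYP-D3(BJ)/def2-SVP to M06-2X/def2-TZVP//B3LYP-D3(BJ)/def2-SVP, in electronic energy in the gas phase, lowers the barrier, counted from the reactant at its lowest located minimum, by 1.8 kcal/mol. Likewise, going from B3LYP-D3(BJ)/def2-SVP to ωB97X-D/def2-TZVP//B3LYP-D3(BJ)/def2-SVP, in electronic energy in the gas phase, lowers the barrier, counted from the reactant at its lowest located minimum, by 2.0 kcal/mol.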